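Before trusting any number, look at what the drawing itself shows: `N1(CCCCCC1)S(=O)(c1c[c:4]c(OC[CH:1]=[CH2:2])c(c1)N)=O>>C1CN(CCCC1)S(=O)(=O)c1c[c:4]2[C@H:1]([CH2:2])COc2c(c1)N`. C4 is the radical carbon of the aryl ring. The ring carbon next to C4 carries an oxygen, and that oxygen holds the allyl group, in which C1 and C2 are the double-bonded pair. The amino group sits on the ring carbon on the other side of the one with the oxygen. A sulfonyl group also sits on the aryl ring, and its nitrogen belongs to a seven-membered ring. Neither the amino nor the sulfonyl group is bonded to C4, C1 or C2.

The drawing shows an attack of an aryl radical on an allyl group that closes a five-membered ring.

What exactly has to change? C1-C4 forms, and C2-C1 turns into a single bond. No bond breaks in the drawing, and in the product the radical carbon is C2. Two things need to be known about the transition state. How long is the forming bond there, and how far has the double bond stretched? The optimised structure shows C1-C4 of length 2.31 Å at the transition state, with C2-C1 at 1.34 Å in the transition structure. Against these lengths stand C2-C1 at 1.32 Å at the path's start and C2-C1 at 1.48 Å at the product end. The closed ring has C1-C4 measuring 1.52 Å at the product end.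

Geometry says nothing about cost, and that needs a stated convention. For the energies, barriers count from the path's first minimum, in gas-phase electronic energy. The source of the energies and coordinates is the neural network potential OrbMol v2.

How high is the step, then? The calculation arrives at a barrier that comes to 3.2 kcal/mol. And where does the step come out? For the whole step there is a reaction energy that comes to -33.3 kcal/mol between the minima at either end. One initial conformer stands behind the barrier. The potential mimics ωB97M-V with def2-TZVPD.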